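`[NH:7]([c:6]1cc(cc(c1Cc1cccc2c1cccc2)C(F)(F)F)C(Nc1c(nccc1)Cl)=O)[C:2](=[O:1])[CH2:5][Cl:4]`

A: A central benzene ring holds the whole molecule together. A methylene bridge joins it to a naphthalene, at a naphthalene carbon next to the ring fusion, and on the opposite side of the central ring a carbonyl and an amide nitrogen lead to a pyridine, which carries chlorine on the carbon beside its ring nitrogen.

B: The central ring also bears a trifluoromethyl group on one side of the methylene bridge and, on the other side, at C6, the nitrogen of a chloroacetyl amide: `[NH:7]([c:6]1cc(cc(c1Cc1cccc2c1cccc2)C(F)(F)F)C(Nc1c(nccc1)Cl)=O)[C:2](=[O:1])[CH2:5][Cl:4]`

A: The moving part is the link C2-N7, with O1 on the carbonyl carbon, H7 on the nitrogen, and the chloromethyl arm C5-Cl4 hanging from C2.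

B: The motion is a rotation around the carbon-nitrogen bond of an N-aryl amide.

A: How were the shapes and energies obtained?

B: The origin of geometries and energies is OrbMol v2, a neural network potential.

A: A forecast came first, made from the drawing alone.

B: The forecaster read the turn as a secondary anilide leaving its usual arrangement for the less favoured one. The forecaster took the barrier to come mainly from breaking the donation of the nitrogen lone pair into the carbonyl. The aryl ring, the forecaster reasoned, competed for that lone pair and lowered the barrier, but the neighbouring naphthylmethyl group twisted the ring out of the amide plane and weakened the competition. The forecaster judged that the trifluoromethyl and carboxamide groups left the ring electron poor, which made the nitrogen a weaker donor, while the chloroacetyl carbonyl, a stronger acceptor, raised the barrier. The forecaster also suspected a favourable contact between H7 and Cl4 in the starting minimum, with the carbon-chlorine bond opposing the carbonyl dipole, and thought rotation lost it. At the transition state, the forecaster pictured N7 pyramidalising, its lone pair perpendicular to the carbonyl pi system, and the axis stretching toward a single bond while the electron-poor acyl carbon kept it somewhat short.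

A: What did the calculation give for the climb?

B: Gas-phase electronic energy is meant, measured from the starting form, save where noted. The turn takes a climb of 14.0 kcal/mol in electronic energy to the saddle point and faces a free energy barrier of 13.3 kcal/mol at 298 K (low modes after Grimme). The path was traced from one initial conformer.

A: And the verdict on that barrier?

B: For the barrier in electronic energy the guess was 18.0 kcal/mol, 4.0 kcal/mol too high.

A: How do the two ends compare?

B: The end lies at 0.9 kcal/mol in electronic energy against the start, which counts as level. In free energy at 298 K, the end minus the start is 1.0 kcal/mol.

A: Where do the groups on N7 stand along the path?

B: Before the turn C6 stands on the side of O1, and after the turn H7 does. Before the turn the torsion angle O1-C2-N7-H7 is about 170°, at the saddle point 71°, after the turn about 5°. The dihedral angle O1-C2-N7-C6 reads -60° in the transition state, against about 20° before the turn and about 175° after the turn.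

A: How does the saddle point look?

B: At the transition state both groups on N7 lean toward O1, one on each face of the carbonyl plane. The total of the bond angles around N7 is 352° before the turn, about 340° at the saddle and 359° after the turn.

A: What does the axis do?

B: C2-N7 is 1.38 Å before the turn, 1.44 Å in the transition structure and 1.37 Å after the turn. The guess for the axis at the saddle point, 1.43 Å, lay 0.01 Å too short.

A: Does the motion stay on that one bond?

B: C2-C5 turns as well on the way. The torsion angle O1-C2-C5-Cl4 reads 0° at the transition state, against about 10° before the turn and about 85° after the turn. The guess of a contact between H7 and Cl4 did not hold for this starting conformer, in which Cl4 stands on the side of O1. C2-C5 is 1.52 Å before the turn, 1.51 Å at the transition state and 1.52 Å after the turn. A turn about N7-C6 comes with the motion.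

A: What lies outside this path?

B: Just one of the two ways over the top was computed.

A: What reference stands behind these energies?

B: The potential was trained to match ωB97M-V/def2-TZVPD.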